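At the reactant end of the path stands a four-membered ring of one nitrogen and three carbons, and the reaction as drawn is `FC(F)(F)c1ccc(N2C[C:9](=[O+:2][O-:5])C2)cc1>>FC(F)(F)c1ccc(N2C[C:9]3(C2)[O:5][O:2]3)cc1`. The nitrogen carries a benzene ring, and that benzene ring bears a trifluoromethyl group at the position opposite the nitrogen. C9 is bonded to two methylene groups, each of which is bonded to the nitrogen. C9 is also double-bonded to O2, and O2 is single-bonded to O5. O2 carries a formal positive charge and O5 a formal negative charge. C9 has three neighbours on the left of the arrow and four on the right. O5 is bonded only to O2 on the left, and it has C9 as a second partner on the right.

The product holds a three-membered ring of one carbon and two oxygens, and this ring shares its carbon with the four-membered ring. In that structure both oxygens are neutral, and the two stay bonded to each other. The benzene ring, the trifluoromethyl group, the nitrogen and the two methylene groups are drawn alike on both sides. The step drawn here, read from left to right, is a closure of a carbonyl oxide to a dioxirane. C9-O5 forms in this step, and C9-O2 drops to a single bond.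

Throughout, by bond order is meant the Wiberg bond order in the IAO basis. Unless something else is named, barriers are counted from the minimum at the reactant end of the path and given in electronic energy, in the gas phase, at B3LYP-D3(BJ)/def2-SVP. The path has a single stage. Where does the transition state lie? The transition state lies at 6% of the stretch of the path in which the bonds change. How far has C9-O5 come at the transition state? Early or late is judged here by the bond order: the forming bond has come 11% of its way at the transition state (early under 40%, late over 60%), which makes it early; the place on the way, in per cent of the stretch, is a second measure. How high is the barrier? The calculation gives a barrier that comes to 18.9 kcal/mol in electronic energy above the minimum at the reactant end of the path at B3LYP-D3(BJ)/def2-SVP in the gas phase. Beside it stands a barrier that comes to 16.0 kcal/mol in electronic energy above the minimum at the reactant end of the path at ωB97M-V/def2-TZVP//B3LYP-D3(BJ)/def2-SVP in the gas phase.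

The bond to look at on the way is C9-O5. 23% of the way along the stretch of the path in which the bonds change, the electronic energy at B3LYP-D3(BJ)/def2-SVP in the gas phase lies 17.4 kcal/mol above the minimum at the reactant end of the path; C9-O5 measures 1.88 Å (bond order 0.51). At what place on the stretch does C9-O5 reach the midpoint of its change? C9-O5 reaches half of its change at 40% of the stretch of the path in which the bonds change. Then C9 and O5 are the atoms to look at again. 96% of the way along the stretch of the path in which the bonds change, the electronic energy at B3LYP-D3(BJ)/def2-SVP in the gas phase lies 11.4 kcal/mol below the minimum at the reactant end of the path; C9-O5 measures 1.46 Å (bond order 0.91). At 96% of that stretch the path is not yet at its end: the energy there lies 13.9 kcal/mol above the minimum at the product end of the path. The step has a reaction energy of -25.3 kcal/mol in electronic energy between the minima at the two ends of the path at B3LYP-D3(BJ)/def2-SVP in the gas phase.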